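`CC(C)(C)[C:2]1=[C:7](c2ccco2)[C:1](=[O:8])[C:3](=[O:4])[O:5]1>>CC(C)(C)[C:2]([C:7](c1ccco1)=[C:1]=[O:8])=[O:5].[C-:3]#[O+:4]`

`CCC[C:7]1=[C:2](C(C)(C)C)[O:5][C:3](=[O:4])[C:1]1=[O:8]>>CCC[C:7]([C:2](C(C)(C)C)=[O:5])=[C:1]=[O:8].[C-:3]#[O+:4]`

Read from left to right, both reactions drawn here are of one class: each is a loss of carbon monoxide from a furan-2,3-dione to an alpha-oxoketene.

The single change between the two structures is the group on C7: the 2-furyl member carries a 2-furyl ring there, and the propyl member carries an unbranched chain of three carbons. Everything else in the two reactants is the same. Each reactant is a five-membered ring; going round it, the atoms are C1, C3, O5, C2 and C7. C1 bears the carbonyl oxygen O8, C3 bears the carbonyl oxygen O4, and C2 carries a tert-butyl group. C2 and C7 share the carbon-carbon double bond of the ring. In both reactions two bonds break, O5-C3 and C3-C1, and no bond forms between atoms that were apart. The ring opens, and C3 leaves with O4 as carbon monoxide. O5-C2 rises to a double bond, C7-C2 drops to a single bond, C1-C7 rises to a double bond, and C3-O4 rises to a triple bond. The changed group sits on C7, an atom of neither breaking bond, next to C1, the atom that gives up C3. The organic product is an open chain: C2 is a ketone carbon bearing O5 and the tert-butyl group, and C7 joins it to the ketene unit of C1 and O8, with the changed group still on C7.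

A barrier means, for both members, the height above the reactant at its lowest located minimum; a gap is called only where it is larger than 1.0 kcal/mol; every barrier below is an electronic energy at B3LYP-D3(BJ)/def2-SVP; the geometries come from the gas phase for both media.

The 2-furyl member comes to a barrier of 34.8 kcal/mol in the gas phase, the propyl member to one of 35.5 kcal/mol: 0.7 kcal/mol apart, and so too close to call.

In a conductor-like polarizable continuum model of toluene the barrier is 36.0 kcal/mol for the 2-furyl member and 37.3 kcal/mol for the propyl member; between the two lies a gap of 1.3 kcal/mol, the 2-furyl member being the lower.

Set against the gas phase, the conductor-like model of toluene moves the 2-furyl member's barrier by +1.2 kcal/mol and the propyl member's by +1.8 kcal/mol; the propyl member's barrier less the 2-furyl member's makes a gap of +0.7 kcal/mol before the change and of +1.3 kcal/mol after, a move of 0.6 kcal/mol.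

Taking the counted pairs of the class together, 345 pairs of 238 reactions, by size, the median move is 1.6 kcal/mol for a barrier and 0.2 kcal/mol for a gap, and eight gaps of ten move by 0.5 kcal/mol or less; of the 196 pairs whose gap is called in the gas phase, the order is kept in the conductor-like model of toluene by 185, turned round by none and too close to call for 11; this pair is one of those counted.

Turning to a further pair of the class, the gap in the conductor-like model of toluene is usually found within 0.5 kcal/mol of the gap in the gas phase; the barriers themselves move at least twice as far: 1.6 kcal/mol in the median against 0.2 kcal/mol; these numbers leave aside how near the continuum model comes to the truth.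

With 0.6 kcal/mol, the move of this pair's gap lies beyond the 0.5 kcal/mol that eight of ten keep; and an order that cannot be called in the gas phase is called in the conductor-like model of toluene: the lower barrier is the 2-furyl member's.

How often such an estimate holds was counted on some computed cases of the class; for further cases it may hold less often.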